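Student: Given `N#C[C:7]1=[C:8](C#N)[C@:9]2(c3cccc(Cl)c3)[CH:6]=[CH:4][C@H:1]1[CH2:5][CH2:3]2>>N#C[c:7]1[c:8](C#N)[c:9](-c2cccc(Cl)c2)[cH:6][cH:4][cH:1]1.[CH2:5]=[CH2:3]`, how far along its path does the saddle point of this step lie, and where does that stand among steps of its kind?

Tutor: Let us start with the bonds that have to be made and broken. Two bonds break, C9-C3 and C1-C5, and as drawn no bond forms between atoms that were unbonded in the reactant.

As drawn, from left to right, this step is a retro-Diels-Alder loss of an alkene from a bicyclooctadiene to an arene.

Now take the reactant atom by atom. C1 and C9 are its two bridgeheads, and three bridges of two carbons each join them. One bridge is C7 and C8, joined by a double bond. Another is C4 and C6, also joined by a double bond. The third is C3 and C5, two methylene carbons joined by a single bond, with C3 attached to C9 and C5 attached to C1.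

That third bridge is the part that leaves. Once C9-C3 and C1-C5 are broken, C3 and C5 stand alone as ethene, and C5-C3 rises to a double bond. The remaining bridge carbons and both bridgeheads, taken in the order C1, C4, C6, C9, C8, C7 round the ring, make up the arene. In that ring the drawn single bonds C9-C8, C9-C6, C7-C1 and C1-C4 gain double-bond character, while C8-C7 and C4-C6, double in the reactant, become ring bonds of the arene.

Next, the groups at these atoms. C9 bears a chlorophenyl group, with the chlorine meta to the carbon attached to C9. That group stays whole and stands on the arene at C9 in the product. C1, the other bridgehead, bears a hydrogen. C7 and C8 each bear a cyano group, C8 being the neighbour of C9 and C7 the neighbour of C1. C4 and C6 bear one hydrogen each, and C3 and C5 two each. In the product the two cyano groups stand on neighbouring ring carbons, and the chlorophenyl group stands on the ring carbon beside C8.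

A path runs from the saddle point down to both ends, with the bicyclic reactant at one end and the arene and ethene at the other.

How far a bond has come means the share that it has made of its change in Wiberg bond order between the path's two ends; energies are electronic, at B3LYP-D3(BJ)/def2-SVP, in the gas phase, counted from the minimum at the reactant end of the path. The barrier comes to 28.2 kcal/mol, the reaction energy to -5.2 kcal/mol. The saddle point in numbers: C9-C3 2.19 Å (bond order 0.42) and C1-C5 2.02 Å (bond order 0.51). 51%: so far, on the mean, the two breaking bonds have come at the saddle point; over 43 steps of the class, computed alike, the median is 50%, and the middle eight tenths run from 49% to 50%: this step lies at the upper edge of that span, within a point of its end. Cut in two at their median reaction energy, -10.3 kcal/mol, these steps stand so: the more downhill half has its saddle points at a median of 49%, the other half at 50%: within a point of each other: in this class the two halves do not part; this step is of the less downhill half. Three classes, computed alike and ordered by their median reaction energies, each with that median and, behind it, the median of how far the bonds have come at its saddle points: a 1,3-dipolar cycloaddition of a nitrile oxide to an alkyne, 118 steps: -76.2 kcal/mol, 18%; this step's class, 43 steps: -10.3 kcal/mol, 50%; a Chugaev elimination, 42 steps: +2.6 kcal/mol, 45%. In this step's class the bonds have come within one point of the class's median in eight of ten or more of the steps: so much to allow for on a next step of the class.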